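`C/[N:4]=[N+:7](\C)[N-:6]c1c(F)c(F)c(F)c(F)c1F.FC(F)(F)[C:3]#[CH:2]>>C[N:4]1[N:7](C)[N:6](c2c(F)c(F)c(F)c(F)c2F)[CH:2]=[C:3]1C(F)(F)F`

`C/[N:4]=[N+:7](\C)[N-:6]c1c(F)c(F)c(F)c(F)c1F.C[C:3]#[CH:2]>>C[N:4]1[N:7](C)[N:6](c2c(F)c(F)c(F)c(F)c2F)[CH:2]=[C:3]1C`

One class holds both reactions shown: taken from left to right as drawn, either one is a 1,3-dipolar cycloaddition of an azimine to an alkyne.

Both reactions start from one azimine, an open chain of three nitrogen atoms. N4 carries a methyl group and is drawn double-bonded to N7, which carries another methyl group and a formal positive charge; N6 carries a pentafluorophenyl group and a formal negative charge. Its partner on the left-hand side is in each case a terminal alkyne, with a triple bond between C2, which bears hydrogen, and C3. The right-hand side of each reaction is one molecule, a five-membered ring of N4, N7, N6, C2 and C3 in which no formal charge remains. Two bonds are new there: N4-C3 and N6-C2. No link between two atoms is gone. N4-N7 drops to a single bond, and C3-C2 drops to a double bond. The one group that is changed stands on C3: a trifluoromethyl group in the trifluoromethyl member, a methyl group in the methyl member. On the left-hand side this group sits directly on the alkyne carbon C3, an atom whose bonds change. On the right-hand side it sits on that same atom, now a ring carbon bound to N4 and double-bonded to C2.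

Neither the kind of energy nor the medium changes: each number is an electronic reaction energy in the gas phase; lower means more negative or less positive, and a lower member is named only where the two differ by more than 1.0 kcal/mol; reactants and products keep the structures optimised at B3LYP-D3(BJ)/def2-SVP, at whichever level their energy is computed; right-hand side less left-hand side, taken between the separate, relaxed molecules of the two sides: that is either member's reaction energy.

The trifluoromethyl member has a reaction energy of -60.0 kcal/mol at B3LYP-D3(BJ)/def2-SVP, the methyl member one of -52.7 kcal/mol; the two differ by 7.3 kcal/mol, with the trifluoromethyl member the lower.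

The trifluoromethyl member's reaction energy at B3LYP-D3(BJ)/def2-TZVP amounts to -49.1 kcal/mol, the methyl member's to -43.2 kcal/mol, so that the trifluoromethyl member lies 5.9 kcal/mol lower.

The difference, the methyl member's reaction energy less the trifluoromethyl member's, is itself a reaction energy: that of a formal exchange, the methyl member's reaction run forwards and the trifluoromethyl member's run backwards.

From B3LYP-D3(BJ)/def2-SVP to B3LYP-D3(BJ)/def2-TZVP, +10.9 kcal/mol is the shift of the trifluoromethyl member's reaction energy and +9.5 kcal/mol that of the methyl member's; that takes the difference from +7.3 kcal/mol to +5.9 kcal/mol: a change of 1.4 kcal/mol.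

The count for this class covers 590 pairs built from 390 reactions: a reaction energy shifts by 9.5 kcal/mol in the median, a difference by 1.1 kcal/mol (sizes only); eight in ten differences change by 1.8 kcal/mol at most; ranking is possible at B3LYP-D3(BJ)/def2-SVP for 463 pairs: at B3LYP-D3(BJ)/def2-TZVP the ranking comes out the same in 425, opposite in none, too close to call in 38; this pair was itself counted for the class.

Looking ahead to the next pair of this class, the difference at B3LYP-D3(BJ)/def2-TZVP can be put equal to the one at B3LYP-D3(BJ)/def2-SVP, a rule that is off by 1.8 kcal/mol or less eight times out of ten; of the 463 ranked pairs the ranking survives in 425; single reaction energies are shifted at least twice as much, 9.5 kcal/mol against 1.1 kcal/mol in the median; the accuracy of either level is not what these counts test.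

This pair's own difference changes by 1.4 kcal/mol between the two settings, within the rule's 1.8 kcal/mol; the trifluoromethyl member stays the lower member, at B3LYP-D3(BJ)/def2-SVP and at B3LYP-D3(BJ)/def2-TZVP.

How often such an estimate holds was counted on some computed cases of the class; for further cases it may hold less often.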